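`C[C:3]#[N+:6][CH-:8]/[CH:5]=[C:2](/c1cccc(F)c1)[CH3:4]`

The bond to be made is H4-C3 and the bond to be broken is H4-C4, in the reaction `C[C:3]#[N+:6][CH-:8]/[CH:5]=[C:2](/c1cccc(F)c1)[CH3:4]>>C/[CH:3]=[N:6]/[CH:8]=[CH:5]\[C:2](c1cccc(F)c1)=[CH2:4]`. The step drawn here, read from left to right, is a [1,6] shift of hydrogen from a methyl group, cis to the dipole on the far carbon of the vinyl group, to the nitrile carbon of a C-vinyl nitrile ylide, giving a 2-azatriene.

What else has to change in the drawing? H4 starts on C4, the methyl carbon attached to C2, and ends on C3, the carbon that bears the other methyl group. C4-C2 rises to a double bond. C2-C5 drops to a single bond, C5-C8 rises to a double bond, and C3-N6 drops from a triple to a double bond. The formal charges on N6 and C8 are gone in the product, which is drawn neutral. The fluorine-bearing ring on C2 stays as drawn.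

Where was the saddle point located? The saddle point and the minima on both sides were optimised at B3LYP-D3(BJ)/def2-SVP in gas phase, and each further level is a single point on those structures. Two questions are open: how high is the barrier at that level, and what does each further level give for it and for the reaction energy? Energies are given in electronic energy at B3LYP-D3(BJ)/def2-SVP in the gas phase and a barrier is counted from the reactant at its lowest located minimum, unless something else is named.

Starting from the reactant, the calculation finds a barrier of 12.6 kcal/mol at B3LYP-D3(BJ)/def2-SVP in the gas phase, in electronic energy, above the reactant at its lowest located minimum. The step as a whole carries a -18.5 kcal/mol reaction energy at B3LYP-D3(BJ)/def2-SVP in the gas phase, in electronic energy, between the reactant and the product, each at its lowest located minimum.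

Which barrier comes with B3LYP/def2-SVP, a level on the same basis set? The single point there yields a barrier of 14.9 kcal/mol at B3LYP/def2-SVP//B3LYP-D3(BJ)/def2-SVP in the gas phase, in electronic energy, above the reactant at its lowest located minimum. For the step as a whole it yields a -13.4 kcal/mol reaction energy at B3LYP/def2-SVP//B3LYP-D3(BJ)/def2-SVP in the gas phase, in electronic energy, between the reactant and the product, each at its lowest located minimum. With B3LYP-D3(BJ)/def2-SVP as the reference, B3LYP/def2-SVP//B3LYP-D3(BJ)/def2-SVP gives a barrier, counted from the reactant at its lowest located minimum, that is 2.3 kcal/mol higher, in electronic energy in the gas phase.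

Another basis set comes next, and the same question goes to B3LYP/6-31G(d). This single point delivers a barrier of 14.5 kcal/mol at B3LYP/6-31G(d)//B3LYP-D3(BJ)/def2-SVP in the gas phase, in electronic energy, above the reactant at its lowest located minimum. Beside it stands a -15.6 kcal/mol reaction energy at B3LYP/6-31G(d)//B3LYP-D3(BJ)/def2-SVP in the gas phase, in electronic energy, between the reactant and the product, each at its lowest located minimum. With B3LYP-D3(BJ)/def2-SVP as the reference, B3LYP/6-31G(d)//B3LYP-D3(BJ)/def2-SVP gives a barrier, counted from the reactant at its lowest located minimum, that is 1.9 kcal/mol higher, in electronic energy in the gas phase.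

Two levels remain. What does M06-2X/6-311+G(d,p) give for this hydrogen shift? Its single point returns a barrier of 14.5 kcal/mol at M06-2X/6-311+G(d,p)//B3LYP-D3(BJ)/def2-SVP in the gas phase, in electronic energy, above the reactant at its lowest located minimum. With it comes a -24.2 kcal/mol reaction energy at M06-2X/6-311+G(d,p)//B3LYP-D3(BJ)/def2-SVP in the gas phase, in electronic energy, between the reactant and the product, each at its lowest located minimum. With B3LYP-D3(BJ)/def2-SVP as the reference, M06-2X/6-311+G(d,p)//B3LYP-D3(BJ)/def2-SVP gives a barrier, counted from the reactant at its lowest located minimum, that is 1.9 kcal/mol higher, in electronic energy in the gas phase.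

And ωB97X-D/def2-TZVP, the last level to ask? On the same structures it returns a barrier of 13.7 kcal/mol at ωB97X-D/def2-TZVP//B3LYP-D3(BJ)/def2-SVP in the gas phase, in electronic energy, above the reactant at its lowest located minimum. The step then carries a -23.4 kcal/mol reaction energy at ωB97X-D/def2-TZVP//B3LYP-D3(BJ)/def2-SVP in the gas phase, in electronic energy, between the reactant and the product, each at its lowest located minimum. With B3LYP-D3(BJ)/def2-SVP as the reference, ωB97X-D/def2-TZVP//B3LYP-D3(BJ)/def2-SVP gives a barrier, counted from the reactant at its lowest located minimum, that is 1.1 kcal/mol higher, in electronic energy in the gas phase.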